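The forecaster could see the drawn structures, the bonds that change and what was asked. It could not see any number from the calculation. The drawing is `c1c(c(/C(=N/NC(=O)c2ccn[n:5]c2)C)ccc1)O.[CH2:1](C=C)[Br:4]>>c1cn[n+:5](cc1C(N/N=C(\C)c1c(cccc1)O)=O)[CH2:1]C=C.[Br-:4]`.

The step is an SN2 attack on an alkyl halide by a pyridine-type nitrogen.

The substrate carries a six-membered ring with two adjacent nitrogen atoms, one of them N5, and the allyl bromide carries Br4 on C1. N5-C1 forms and C1-Br4 breaks, and two neutral molecules give a cation and a bromide anion.

The forecaster pictured the lone pair of N5 attacking C1 from the back with bromide leaving. The forecaster reasoned that separating the charges would be costly. It expected the neighbouring ring nitrogen and the carbonyl of the hydrazide group to make N5 a weaker nucleophile. The forecaster thought the vinyl group should help at C1 and that bromide should be a good leaving group. The forecaster reasoned that joining two molecules into one structure should add to the free energy barrier. The forecaster reasoned that the transition state should resemble the products, so the carbon-bromine bond should be strongly stretched and the new bond to N5 fairly advanced.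

The source of energies and geometries is OrbMol v2 (a neural network potential). Barriers count from the isolated molecules, in gas-phase free energy (low modes treated after Grimme, 298 K, 1 atm), unless said otherwise.

How high is the climb? It comes out as a 40.9 kcal/mol barrier. The blind forecast of 31.0 kcal/mol for the barrier ended up 9.9 kcal/mol too low. One starting conformer stands behind the barrier.

Next comes the saddle point itself, and how far its two bonds have changed. GFN2-xTB yielded both the charges and the Wiberg bond orders. The calculation gives N5-C1 with a bond order of 0.50 in the transition state and C1-Br4 with a bond order of 0.30. The same structure carries an angle N5-C1-Br4 of 170° at the transition state.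

Take C1-Br4 now. The computed structures have C1-Br4 measuring 1.95 Å in the path's first minimum, next to C1-Br4 measuring 2.62 Å in the transition state. The forecast of 2.50 Å for C1-Br4 came out 0.12 Å too short.

The other bond is N5-C1. The optimised structures give N5-C1 measuring 1.49 Å at the path's end, beside N5-C1 measuring 1.86 Å in the transition state. The forecast of 2.02 Å for N5-C1 ended up 0.16 Å too long. The potential imitates ωB97M-V with def2-TZVPD.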